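Take a look at the step as drawn: `c1([c:5]c2[C@H]3[C@@H](Oc2c(OC)c1OC)c1c(OC3)cc(O)cc1)OC[CH:4]=[CH2:2]>>C1[C@H]2c3c(O[C@H]2c2ccc(O)cc2O1)c(OC)c(OC)c1[c:5]3[C@H:4]([CH2:2])CO1`. What sits on the reacting atoms? C5 is a carbon of a benzene ring, it carries the unpaired electron, and the drawing gives it no hydrogen. One ring neighbour of C5 bears the allyl ether: an oxygen, then a methylene, then C4, which is double-bonded to the terminal C2. The other ring neighbour of C5 belongs to the fused skeleton. Further round the same benzene ring stand two methoxy groups. The reaction is a five-membered ring closure by an aryl radical onto an allyl group.

Which bonds have to change? C4-C5 forms. No bond breaks. C2-C4 drops to a single bond, and C2 becomes a methylene carrying the unpaired electron, attached to the new ring at C4.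

Now you ask two things of the transition state. How far apart are C4 and C5, and how much double bond is left between C2 and C4? The optimised structure shows C4-C5 of length 2.32 Å in the transition state, beside C2-C4 at 1.34 Å at the saddle point. Compare the reactant, with C2-C4 of length 1.32 Å at the reactant end of the path. The product has a C4-C5 separation of 1.52 Å at the end of the path, beside C2-C4 of length 1.48 Å at the product end of the path.

What is the barrier, then? A word on the energies: gas-phase free energy (1 atm, 298 K, low modes treated after Grimme) is meant, counted from the minimum on the reactant side. Behind both geometries and energies stands OrbMol v2, which is a neural network potential. The computation finds a barrier of 2.6 kcal/mol. And where does the step finish? The computed answer is a reaction energy of -33.6 kcal/mol, from the first minimum to the last. The barrier comes from one starting conformer. The potential was fitted to ωB97M-V/def2-TZVPD.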